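As drawn in `C[C@@:8]1(CC#N)[CH:2]=[CH:1][C:7]1=O>>C/[C:8](CC#N)=[CH:2]/[CH:1]=[C:7]=O`, the bond to break is C7-C8. The drawing has no bond to form.

The step drawn here, read from left to right, is an electrocyclic ring opening of a cyclobutenone to a vinylketene.

What do the two sides show? The left side holds a four-membered ring of C8, C2, C1 and C7. C7 carries the ketone oxygen, C8 carries a methyl group and a cyanomethyl group, and the ring double bond joins C1 and C2. On the right side the ring is open, and a chain runs from C8 through C2 and C1 to C7. Along that chain, C2-C8 rises to a double bond, C1-C2 drops to a single bond, and C7-C1 rises to a double bond. C7 keeps its oxygen, and the methyl and cyanomethyl groups stay on C8. The cyano group takes no part in the change as drawn.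

Where do the structures of the calculation come from? The saddle point of this step and the minima on both sides were optimised at B3LYP-D3(BJ)/def2-SVP. Every other level here is a single point on those geometries. That leaves three questions open. What does each change of level do to the barrier? How high is the barrier at each level? What becomes of the reaction energy?

Unless something else is named, an energy here is an electronic energy at B3LYP-D3(BJ)/def2-SVP in the gas phase and a barrier is counted from the reactant at its lowest located minimum.

The shifts come in turn, each for this same saddle point. Set against B3LYP-D3(BJ)/def2-SVP, B3LYP/6-31G(d)//B3LYP-D3(BJ)/def2-SVP moves the barrier, counted from the reactant at its lowest located minimum, by 0.8 kcal/mol: the two values count as about the same; both barriers are in electronic energy in the gas phase. Next comes a change of basis set alone, and set against B3LYP-D3(BJ)/def2-SVP, B3LYP-D3(BJ)/def2-TZVP//B3LYP-D3(BJ)/def2-SVP lowers the barrier, counted from the reactant at its lowest located minimum, by 1.2 kcal/mol; both barriers are in electronic energy in the gas phase. Another functional comes in on that basis set, and set against B3LYP-D3(BJ)/def2-SVP, PBE0-D3(BJ)/def2-TZVP//B3LYP-D3(BJ)/def2-SVP raises the barrier, counted from the reactant at its lowest located minimum, by 1.5 kcal/mol; both barriers are in electronic energy in the gas phase. The remaining level brings a functional and a basis set of its own, and set against B3LYP-D3(BJ)/def2-SVP, ωB97X-D/6-311+G(d,p)//B3LYP-D3(BJ)/def2-SVP raises the barrier, counted from the reactant at its lowest located minimum, by 5.2 kcal/mol; both barriers are in electronic energy in the gas phase.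

With the shifts settled, how high does the saddle point stand at each level, taken in the same order? The barrier in electronic energy above the reactant at its lowest located minimum in the gas phase, always with the saddle point and the minima on both sides as optimised at B3LYP-D3(BJ)/def2-SVP, comes to 28.1 kcal/mol at B3LYP-D3(BJ)/def2-SVP, 28.9 kcal/mol at B3LYP/6-31G(d), 26.9 kcal/mol at B3LYP-D3(BJ)/def2-TZVP, 29.6 kcal/mol at PBE0-D3(BJ)/def2-TZVP and 33.3 kcal/mol at ωB97X-D/6-311+G(d,p).

What about the two ends of the step, the closed ring and the open chain? For the step as a whole, the calculation arrives at a reaction energy of -5.8 kcal/mol at B3LYP-D3(BJ)/def2-SVP in the gas phase, in electronic energy, between the reactant and the product, each at its lowest located minimum. Next stands a reaction energy of -5.7 kcal/mol at B3LYP/6-31G(d)//B3LYP-D3(BJ)/def2-SVP in the gas phase, in electronic energy, between the reactant and the product, each at its lowest located minimum. Then comes a reaction energy of -8.0 kcal/mol at B3LYP-D3(BJ)/def2-TZVP//B3LYP-D3(BJ)/def2-SVP in the gas phase, in electronic energy, between the reactant and the product, each at its lowest located minimum. The fourth entry is a reaction energy of -3.1 kcal/mol at PBE0-D3(BJ)/def2-TZVP//B3LYP-D3(BJ)/def2-SVP in the gas phase, in electronic energy, between the reactant and the product, each at its lowest located minimum. The series closes with a reaction energy of -1.6 kcal/mol at ωB97X-D/6-311+G(d,p)//B3LYP-D3(BJ)/def2-SVP in the gas phase, in electronic energy, between the reactant and the product, each at its lowest located minimum.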